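Start with what is drawn. The reactant `[H]/[N:5]=[N:1]\[O:7][CH2:4][CH:2]1C[CH2:6]1` carries an N5-N1 double bond with a hydrogen on N5 and an oxygen, O7, on N1. O7 is tied to the methylene carbon C4, and C4 hangs on C2, one corner of a three-membered carbon ring in which C6 is a neighbouring methylene corner. In the product `[H]/[N:5]=[N+:1](\[O-:7])[CH2:6]C[CH:2]=[CH2:4]` the ring is gone. C6 now sits on N1, O7 is a formally negative oxygen on a formally positive N1, and the chain ends in a terminal alkene. Read as bond changes: C6-N1 forms, C2-C6 breaks, C4-O7 breaks, and C2-C4 rises to a double bond. The reacting atoms N1, O7, C4, C2 and C6 make up a ring of five atoms at the transition state.

What would one expect from these structures alone? The forecaster reasoned that the nitrogen-oxygen unit should leave C4 readily and that the neighbouring small ring should help C4 carry positive charge. It therefore expected the bond from C4 to oxygen to stretch at the start, with the charge passed on into the ring bond, which would then open as the alkene takes shape. Only after that, the forecaster thought, would C6 reach the lone pair on N1 and close the new bond. Ring opening should thus run in front of bond making, and the forecaster pictured a single saddle point whose path would nonetheless look like two stages, breaking and then recombination. On the position of the saddle point, the forecaster argued that a strongly favourable step should not have a late one, and it reasoned that the need to loosen the carbon-oxygen bond without much new bonding would leave it central. For the height, the forecaster assumed that charge separation without a solvent would cost energy, but it thought that the help from the small ring would keep the cost in check.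

Now follow the path itself. Two conventions come before anything else: energies are given in electronic energy at B3LYP-D3(BJ)/def2-SVP in the gas phase, unless something else is named, and a barrier is counted from the minimum at the reactant end of the path, and bond orders are Wiberg bond orders in the IAO basis.

The place to look on the way up is the contact between C4 and O7, next to the ring bond and the gap between C6 and N1. In the calculation, 24% into the stretch of the path in which the bonds change, the electronic energy at B3LYP-D3(BJ)/def2-SVP in the gas phase stands at 50.0 kcal/mol above the minimum at the reactant end of the path; C6-N1 is 2.39 Å long (bond order 0.07), C2-C6 is 1.70 Å long (0.75), C4-O7 is 2.01 Å long (0.52).

Where does the top lie? According to the computed path, the transition state lies at 40% of the stretch of the path in which the bonds change. On its position, the blind forecast that the transition state would be central holds: judged by how far the bond changes have come, the transition state is central. The climb to that point is a barrier in electronic energy above the minimum at the reactant end of the path at B3LYP-D3(BJ)/def2-SVP in the gas phase that comes to 57.2 kcal/mol, and a second treatment of the same geometries yields a barrier in electronic energy above the minimum at the reactant end of the path at ωB97M-V/def2-TZVP//B3LYP-D3(BJ)/def2-SVP in the gas phase that comes to 66.9 kcal/mol. Against the path's own figure, the blind forecast of 32.0 kcal/mol for the barrier in electronic energy above the minimum at the reactant end of the path at B3LYP-D3(BJ)/def2-SVP in the gas phase was 25.2 kcal/mol too low.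

Past the top, the thing to watch is how the ring bond and the new carbon-nitrogen contact compare in bond order. Here 50% into the stretch of the path in which the bonds change, the electronic energy at B3LYP-D3(BJ)/def2-SVP in the gas phase stands at 54.9 kcal/mol above the minimum at the reactant end of the path; C6-N1 is 2.31 Å long (bond order 0.34), C2-C6 is 2.09 Å long (0.30), C4-O7 is 2.24 Å long (0.19).

What is the sequence of the two breaking bonds and the forming one? The midpoints of change speak to that: C4-O7 reaches half of its change at 28% of the stretch of the path in which the bonds change, and C2-C6 reaches half of its change at 39% of that stretch. The new bond has its own mark, for C6-N1 reaches half of its change at 60% of that stretch. Along the path C6-N1 lags behind C4-O7. For ring opening against bond making, the blind forecast that C2-C6 would change before C6-N1 along the path holds: along the path C6-N1 lags behind C2-C6. Concerning the overall shape of the path, the forecast that the path would run in two stages does not hold: along the path the bonds change in one stage.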